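`C[B:1](C)[CH2:5]/[CH:7]=[CH:3]/c1ccc([N+](=O)[O-])cc1`

B1-C3 forms and B1-C5 breaks in this reaction: `C[B:1](C)[CH2:5]/[CH:7]=[CH:3]/c1ccc([N+](=O)[O-])cc1>>C[B:1](C)[C@@H:3](c1ccc([N+](=O)[O-])cc1)[CH:7]=[CH2:5]`. The step drawn here, read from left to right, is a 1,3-borotropic shift of an allylboron compound.

In the reactant, boron B1 carries two methyl groups and a third carbon, the methylene carbon C5. C5 is joined to C7, and C7 is double-bonded to C3, so C5, C7 and C3 make a three-carbon chain with its double bond at the end away from boron. C5 bears two hydrogens and C7 bears one. C3 bears one hydrogen and a benzene ring, and that ring carries a nitro group para to C3. The double bond is drawn trans, with C5 and the ring on opposite sides of it. The reactant has no stereocentre.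

Along with the change at boron, the carbon chain changes its bonding: C5-C7 rises to a double bond and C7-C3 drops to a single bond. The two methyl groups stay on boron, the nitro group stays on the ring, the ring stays on C3, and every hydrogen stays on its carbon. Boron has three carbon substituents on both sides of the arrow.

New in the product are the bond from boron to C3 and a terminal double bond between C7 and C5. C3 now bears boron, hydrogen, the nitrophenyl ring and C7, four different groups, and it is drawn as a stereocentre of one defined configuration.

Counted from the reactant at its lowest located minimum: electronic energies, gas phase, geometries from B3LYP-D3(BJ)/def2-SVP throughout. The barrier of this step: 16.2 kcal/mol at B3LYP-D3(BJ)/def2-SVP; 13.3 kcal/mol at ωB97M-V/def2-TZVP; the move, -2.9 kcal/mol. Among the 49 steps of its class computed alike the median move is -1.6 kcal/mol; between -2.9 kcal/mol and -0.7 kcal/mol lie eight of ten: this step lies at the lower edge of that span. Add the class's median to a barrier at B3LYP-D3(BJ)/def2-SVP: in eight of ten or more of these steps the sum lay within 1.3 kcal/mol of the barrier at ωB97M-V/def2-TZVP; on a next step of the class allow for as much. For this step the sum is 14.6 kcal/mol and the barrier at ωB97M-V/def2-TZVP 13.3 kcal/mol: 1.3 kcal/mol apart, within the allowance; without the median added the miss is 2.9 kcal/mol; this step is itself among the 49 steps counted.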